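The step as drawn is `COC(=O)O[C@@H]1C[C@H:8]2[C:7](=O)[O:1][C@@H:9]1[CH:3]=[CH:2]2>>O=[C:7]=[O:1].COC(=O)O[C@@H]1C[CH:8]=[CH:2][CH:3]=[CH:9]1`. Read from the labels, the bicyclic reactant has two bridgehead carbons, C8 and C9. C8 carries the carbonyl carbon C7 of a cyclic ester and the alkene carbon C2, and its neighbour in the third bridge is a methylene group. C9 carries the ring oxygen O1 of that same ester and the alkene carbon C3, and its neighbour in the third bridge is the ring carbon that bears the methyl carbonate group. The carbonate stands one atom away from C9 and takes no part in the bonds that change as drawn.

The step drawn here, read from left to right, is a retro-Diels-Alder loss of carbon dioxide from the bicyclic adduct of a 2-pyrone and an alkene.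

Two bonds break, C8-C7 and C9-O1. O1-C7 gains double-bond character in the departing carbon dioxide, C8-C2 rises to a double bond, C3-C9 rises to a double bond, and C2-C3 drops to a single bond. What remains is a six-membered carbon ring with two double bonds, and the methyl carbonate group stays on one of its two saturated carbons.

The saddle point and the minima on both sides were optimised at B3LYP-D3(BJ)/def2-SVP in gas phase; every other level enters as a single point on those geometries. How high does the saddle point lie above the reactant at each level? What reaction energy does each level give for the two sides? By how much does each single-point barrier differ from the barrier at the geometry's own level?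

The level is B3LYP-D3(BJ)/def2-SVP in the gas phase and the energies are given in electronic energy, unless something else is named; a barrier is counted from the reactant at its lowest located minimum.

The calculation gives a barrier of 32.3 kcal/mol above the reactant at its lowest located minimum, in electronic energy at B3LYP-D3(BJ)/def2-SVP in the gas phase. With another functional on the same basis set, the result is a barrier of 37.8 kcal/mol above the reactant at its lowest located minimum, in electronic energy at PBE0-D3(BJ)/def2-SVP//B3LYP-D3(BJ)/def2-SVP in the gas phase. A third functional enters with a barrier of 39.3 kcal/mol above the reactant at its lowest located minimum, in electronic energy at M06-2X/6-311+G(d,p)//B3LYP-D3(BJ)/def2-SVP in the gas phase. Its second basis set yields a barrier of 39.9 kcal/mol above the reactant at its lowest located minimum, in electronic energy at M06-2X/def2-TZVP//B3LYP-D3(BJ)/def2-SVP in the gas phase. Two remaining functionals close the series, one with a barrier of 36.4 kcal/mol above the reactant at its lowest located minimum, in electronic energy at ωB97X-D/6-311+G(d,p)//B3LYP-D3(BJ)/def2-SVP in the gas phase. The other comes out with a barrier of 39.2 kcal/mol above the reactant at its lowest located minimum, in electronic energy at ωB97M-V/def2-TZVP//B3LYP-D3(BJ)/def2-SVP in the gas phase.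

Now the reaction energies, in the same order of levels. The reference value is a -4.2 kcal/mol reaction energy between the separate, relaxed molecules of the two sides, in electronic energy at B3LYP-D3(BJ)/def2-SVP in the gas phase. The second functional gives a 3.2 kcal/mol reaction energy between the separate, relaxed molecules of the two sides, in electronic energy at PBE0-D3(BJ)/def2-SVP//B3LYP-D3(BJ)/def2-SVP in the gas phase. Next stands a -3.2 kcal/mol reaction energy between the separate, relaxed molecules of the two sides, in electronic energy at M06-2X/6-311+G(d,p)//B3LYP-D3(BJ)/def2-SVP in the gas phase. Its companion on the other basis set is a -4.0 kcal/mol reaction energy between the separate, relaxed molecules of the two sides, in electronic energy at M06-2X/def2-TZVP//B3LYP-D3(BJ)/def2-SVP in the gas phase. The remaining pair consists of a -5.9 kcal/mol reaction energy between the separate, relaxed molecules of the two sides, in electronic energy at ωB97X-D/6-311+G(d,p)//B3LYP-D3(BJ)/def2-SVP in the gas phase and a -2.8 kcal/mol reaction energy between the separate, relaxed molecules of the two sides, in electronic energy at ωB97M-V/def2-TZVP//B3LYP-D3(BJ)/def2-SVP in the gas phase.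

Each barrier now has its shift against the geometry's own level, again in the same order. Beginning with the level that keeps the basis set of the geometry, in electronic energy in the gas phase, the change from B3LYP-D3(BJ)/def2-SVP to PBE0-D3(BJ)/def2-SVP//B3LYP-D3(BJ)/def2-SVP raises the barrier, counted from the reactant at its lowest located minimum, by 5.5 kcal/mol. For the third functional, in electronic energy in the gas phase, the change from B3LYP-D3(BJ)/def2-SVP to M06-2X/6-311+G(d,p)//B3LYP-D3(BJ)/def2-SVP raises the barrier, counted from the reactant at its lowest located minimum, by 7.0 kcal/mol. On its second basis set, in electronic energy in the gas phase, the change from B3LYP-D3(BJ)/def2-SVP to M06-2X/def2-TZVP//B3LYP-D3(BJ)/def2-SVP raises the barrier, counted from the reactant at its lowest located minimum, by 7.6 kcal/mol. In the remaining pair, in electronic energy in the gas phase, the change from B3LYP-D3(BJ)/def2-SVP to ωB97X-D/6-311+G(d,p)//B3LYP-D3(BJ)/def2-SVP raises the barrier, counted from the reactant at its lowest located minimum, by 4.1 kcal/mol. The series closes as follows: in electronic energy in the gas phase, the change from B3LYP-D3(BJ)/def2-SVP to ωB97M-V/def2-TZVP//B3LYP-D3(BJ)/def2-SVP raises the barrier, counted from the reactant at its lowest located minimum, by 6.9 kcal/mol.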